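`C=[N:8][N:2](C)C.C[O:9][CH2:6][OH:3]`

Two bonds have to be made here and three have to go. H3-N2 forms and O9-N8 forms; O3-H3 breaks, C6-O9 breaks and N2-N8 breaks. C6-O3, drawn single in the starting material, rises to a double bond. The whole change is `C=[N:8][N:2](C)C.C[O:9][CH2:6][OH:3]>>[O:3]=[CH2:6].C=[N:8][O:9]C.C[NH:2]C`.

The partners are `C=[N:8][N:2](C)C` and `C[O:9][CH2:6][OH:3]`. In the nitrogen compound, N8 carries a methylene group by a double bond and is joined to N2, which holds two methyl groups. In the oxygen compound, the methylene carbon C6 stands between the methoxy oxygen O9 and the hydroxyl oxygen O3, and O3 carries H3. What comes out is `[CH2:6]=[O:3]`, built from C6 and O3, then `C=[N:8][O:9]C`, in which O9 has taken the place of N2 on N8, and `C[NH:2]C`, which is N2 with its two methyl groups and the former H3. The reacting atoms H3, N2, N8, O9, C6 and O3 close a ring of six atoms at the transition state.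

That leaves a practical reader with a handful of questions. Do the five bonds change together or one after the other? Where along the way does the top of the hill come? And how high is it?

Two conventions are needed to follow the path. On the energies, unless something else is named, an energy here is an electronic energy at B3LYP-D3(BJ)/def2-SVP in the gas phase, and a barrier is counted from the complex of the two partners. On the bonds, bond orders are Wiberg bond orders in the IAO basis.

The place to look to begin with is the hydrogen H3, sitting between O3 and N2, and beside it the link from C6 to the methoxy oxygen. In the calculation, 25% into the stretch of the path in which the bonds change, the electronic energy at B3LYP-D3(BJ)/def2-SVP in the gas phase stands at 50.2 kcal/mol above the complex of the two partners; H3-N2 is 1.13 Å long (bond order 0.62), O9-N8 is 2.36 Å long (0.07), O3-H3 is 1.54 Å long (0.23), C6-O9 is 1.83 Å long (0.52), N2-N8 is 1.45 Å long (0.97).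

What remains to watch from there is the exchange at N8, where the amine nitrogen N2 has to leave and the methoxy oxygen O9 has to come in. Where is the summit? By the computed path, the transition state comes at 68% of the stretch of the path in which the bonds change. The atoms around N8 are the thing to inspect at that place: 68% into the stretch of the path in which the bonds change, the electronic energy at B3LYP-D3(BJ)/def2-SVP in the gas phase stands at 80.3 kcal/mol above the complex of the two partners; H3-N2 is 1.03 Å long (bond order 0.80), O9-N8 is 1.89 Å long (0.50), O3-H3 is 1.77 Å long (0.08), C6-O9 is 2.22 Å long (0.18), N2-N8 is 1.90 Å long (0.52).

Now the question of sequence can be put bond by bond. For the hydrogen, along the path O3-H3 and H3-N2 change together. For the two bonds at the methoxy oxygen, along the path C6-O9 changes before O9-N8. Setting the hydrogen against the nitrogen-nitrogen link, along the path N2-N8 lags behind O3-H3. As for the shape of the whole profile, the path runs in one stage.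

How high is the hill, then? The path's own summit amounts to an 80.3 kcal/mol barrier in electronic energy above the complex of the two partners at B3LYP-D3(BJ)/def2-SVP in the gas phase. On the same geometries, the second method yields an 88.3 kcal/mol barrier in electronic energy above the complex of the two partners at ωB97M-V/def2-TZVP//B3LYP-D3(BJ)/def2-SVP in the gas phase.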